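Reading `COC[C:1](=O)[C@@:2]1(C)[CH:9]=[CH:8][CH:4]=[CH:5]1>>COC[C:1](=O)[C@@H:9]1[C:2](C)=[CH:5][CH:4]=[CH:8]1` as drawn, start at the atoms that react. C2 is a ring carbon with four carbon neighbours: a methyl group, the carbonyl carbon C1, and the two ring atoms C9 and C5. C1 carries the carbonyl oxygen and a methylene arm that ends in a methoxy group. C9 and C5 each carry one hydrogen, and each sits in a ring double bond, C9 to C8 and C5 to C4. C8 and C4 also carry one hydrogen each and are joined to one another by a single bond.

The step drawn here, read from left to right, is a [1,5]-sigmatropic shift of an acyl group around a cyclopentadiene ring.

Now the bookkeeping, for my own later use. The ring in each molecule has five carbons, and the same five atoms make it up on both sides. The acyl group, meaning C1 with its oxygen and its methoxy-bearing arm, stands on C2 in the reactant and on C9 in the product. C1-C9 forms. C1-C2 breaks. One bond forms and one breaks, and both end at C1.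

Around the ring, C2-C5 rises to a double bond and C8-C4 rises to a double bond. C9-C8 drops to a single bond and C4-C5 drops to a single bond. The link between C2 and C9 stays single on both sides.

Reading the product the same way: it is again a cyclopentadiene, with its double bonds between C2 and C5 and between C4 and C8. C9 is now the saturated ring carbon, holding the acyl group and its one hydrogen. C2 keeps its methyl group and now belongs to a ring double bond, right next to C9. The methyl group and the acyl group start on one atom and end on neighbouring atoms. C5, the other ring neighbour of C2, keeps its one hydrogen and picks up no group. C9 in the product is drawn as a stereocentre; C2 in the reactant has a stereo mark only because the labels tell its two identical ring branches apart. The carbonyl oxygen, the methoxy arm and the methyl group appear unchanged on both sides.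

The question to carry forward: how far have C1-C9 and C1-C2 come at the saddle point?

Counted from the minimum at the reactant end of the path, the energies are electronic, at B3LYP-D3(BJ)/def2-SVP in the gas phase; how far a bond has come is measured by the share made of its change in Wiberg bond order from end to end of the path. This step's barrier is 20.1 kcal/mol and its reaction energy -3.1 kcal/mol. At the saddle point C1-C9 measures 1.93 Å (bond order 0.40) and C1-C2 measures 1.91 Å (bond order 0.44). On the mean the two forming and breaking bonds have come 48% of their way at the saddle point; the 97 steps of its class computed alike show a median of 50%, eight of ten between 48% and 52%: this step lies at the lower edge of that span, within a point of its end. Of these steps the half with a reaction energy of -1.7 kcal/mol or under has its saddle points at a median of 49%, the other half at 50%: within a point of each other: in this class the two halves do not part; this step is of the half with the lower reaction energies. Taken class by class, 116 classes computed alike: the classes' saddle points lie at a median of 27% in the third with the most downhill median reaction energies (-107.7 kcal/mol to -31.9 kcal/mol), 40% in the middle third, 51% in the third at the uphill end (-6.0 kcal/mol to +37.8 kcal/mol); this step's class, at -1.7 kcal/mol, belongs to the last third; for related steps textbooks know this direction, the more downhill the earlier the saddle point, as the Hammond postulate. Eight of ten or more of the steps of this step's class keep within 2 points of its median; allow for as much on a next step of the class.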